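Start with the drawing: `CC(=O)N(C)[C:3]1=[C:9](C)[CH2:6][O:2][C:5](=O)[CH2:7]1>>CC(=O)N(C)[C:3]([C:9](C)=[CH2:6])=[CH2:7].O=[C:5]=[O:2]`. The ring of `CC(=O)N(C)[C:3]1=[C:9](C)[CH2:6][O:2][C:5](=O)[CH2:7]1` has six atoms: C3, C9, C6, O2, C5 and C7. C3 carries a nitrogen that bears a methyl group and an acetyl group. C9 carries a methyl group, and C3 and C9 share the ring's double bond. C6 is a methylene group joined to the ring oxygen O2, and C7 is a methylene group joined to C3 and to the carbonyl carbon C5.

The step drawn here, read from left to right, is a retro-hetero-Diels-Alder loss of carbon dioxide from a 3,6-dihydro-2-pyranone to a diene.

What has to change? Two bonds break, C7-C5 and C6-O2, and C5 leaves with O2 in carbon dioxide. In the diene, C7-C3 rises to a double bond, C9-C6 rises to a double bond and C3-C9 drops to a single bond. In the carbon dioxide, O2-C5 rises to a double bond.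

Three things cannot be read off this drawing. Is there an intermediate on the way? Which of the two breaking bonds goes further by the saddle point? And what does the passage cost?

On the first question, the path runs in one stage.

For the second, the starting point has to be known: the reactant has a C7-C5 distance of 1.52 Å at the reactant end of the path and a C6-O2 distance of 1.43 Å. The saddle point of the calculation has lengths of 1.67 Å for C7-C5 and 2.29 Å for C6-O2 at the transition state. How far has each bond come in its change? For this question, the charges are IAO charges and the bond orders are of Wiberg's kind, in the IAO basis, at B3LYP-D3(BJ)/def2-SVP. The bond order of C6-O2 at the transition state, 0.23, is smaller than that of C7-C5, 0.72. C7-C5 stands at 25% of its change in bond order at the transition state, and C6-O2 stands at 75% of its change in bond order. Along the path C7-C5 lags behind C6-O2.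

Does the oxygen take on charge as C6-O2 opens? O2 has -0.33 e on O2 at the reactant end of the path and then -0.47 e on O2 at the transition state.

Where does this structure lie between the two ends? The two breaking bonds have made 50% of their change in bond order on average, and the saddle point is central.

Now the cost, and a sceptic wants it from more than one functional. Unless something else is named, an energy here is an electronic energy with zero-point energy at ωB97M-V/def2-TZVP on geometries from B3LYP-D3(BJ)/def2-SVP in the gas phase and a barrier is counted from the minimum at the reactant end of the path. In the calculation, one set of structures, the saddle point and the minima on both sides as optimised at B3LYP-D3(BJ)/def2-SVP, gives a barrier in electronic energy with zero-point energy above the minimum at the reactant end of the path in the gas phase of 33.2 kcal/mol at B3LYP-D3(BJ)/def2-SVP, 30.8 kcal/mol at B3LYP-D3(BJ)/def2-TZVP, 40.1 kcal/mol at M06-2X/def2-TZVP, 38.4 kcal/mol at ωB97X-D/def2-TZVP and 38.9 kcal/mol at ωB97M-V/def2-TZVP.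

Where does the step end? The two ends of the path are separated by a reaction energy that comes to -1.7 kcal/mol between the minima at the two ends of the path, in electronic energy with zero-point energy at ωB97M-V/def2-TZVP//B3LYP-D3(BJ)/def2-SVP in the gas phase.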